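Question: which bonds change in the step `C[S@:5](=[O:7])[C:1]1(c2ccco2)CCCC[CH2:2]1>>C[S:5][OH:7].c1coc([C:1]2=[CH:2]CCCC2)c1`, and what barrier does it carry? C1 of the reactant is a quaternary carbon of a six-membered carbocycle: it bears the sulfinyl sulfur S5 and a furan ring, joined through the furan carbon beside the ring oxygen. Next to it in the carbocycle stands C2, a methylene carbon, and H2 is one of its two hydrogens. S5 is a stereocentre that bears a methyl group and O7, drawn with a double bond to sulfur. As drawn, from left to right, this step is a sulfoxide syn elimination. H2 passes from carbon to oxygen: H2-C2 breaks and H2-O7 forms. C1-S5 breaks in the same step, and C2-C1 rises to a double bond. The ring product `[CH:2]1=[C:1](c2ccco2)CCCC1` is a cyclohexene with the furan ring on the alkene carbon C1, and C2 now bears one hydrogen. The other product, `C[S:5][OH:7]`, is a sulfenic acid, in which O7 bears the former H2 and a single bond to S5. Gas phase, electronic energies, barriers from the reactant at its lowest located minimum; the geometries come from B3LYP-D3(BJ)/def2-SVP. Between M06-2X/def2-TZVP and ωB97M-V/def2-TZVP this step's barrier moves by +1.9 kcal/mol: from 35.0 kcal/mol to 36.9 kcal/mol. That move has a median of +1.5 kcal/mol in its class (121 steps computed alike) and runs from +1.0 kcal/mol to +1.8 kcal/mol in eight of ten: this step lies over the upper end of that span. In eight of ten or more of these steps the class's median, added to the barrier at M06-2X/def2-TZVP, gave the barrier at ωB97M-V/def2-TZVP to within 0.5 kcal/mol: on a next step of the class computed alike allow for that much. Before anything is added, this step's two barriers stand 1.9 kcal/mol apart; the sum with the median, 36.5 kcal/mol, is 0.4 kcal/mol off, within the allowance; the allowance is the longer of the span's two sides from the median, so a step beyond the end nearer the median can still lie within the allowance. The 121 steps counted include this step.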